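`CC(C)C[C@H:9]1[CH:4]=[CH:2][CH2:8][S@:6](=O)[O:3]1`

Find C8-S6 and C9-O3, the two bonds that have to break, in this reaction, and ask what has to be made: `CC(C)C[C@H:9]1[CH:4]=[CH:2][CH2:8][S@:6](=O)[O:3]1>>CC(C)C/[CH:9]=[CH:4]\[CH:2]=[CH2:8].O=[S:6]=[O:3]`. The step drawn here, read from left to right, is a retro-hetero-Diels-Alder loss of sulfur dioxide from a sultine to a diene.

What are you starting from? The reactant, `CC(C)C[C@H:9]1[CH:4]=[CH:2][CH2:8][S@:6](=O)[O:3]1`, is a six-membered ring of C9, C4, C2, C8, S6 and O3. C9 is joined to O3 and C4, C4 is double-bonded to C2, C2 is joined to C8, C8 to S6, and S6 back to O3. What sits on these atoms? C9 carries an isobutyl group and one hydrogen, and it is a stereocentre. C4 and C2 carry one hydrogen each, and C8 carries two. S6 carries a second oxygen, doubly bonded and outside the ring, and it is a stereocentre too.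

And what has to be made? No two atoms that start apart end up bonded, and the ring opens into two molecules. In the diene, `[CH2:8]=[CH:2]/[CH:4]=[CH:9]\CC(C)C`, C8-C2 rises to a double bond, C4-C9 rises to a double bond, and C2-C4 drops to a single bond; C8 is now a methylene end, and the C4-C9 double bond is drawn cis. In `O=[S:6]=[O:3]`, O3-S6 rises to a double bond, and S6 now bears two oxygens and no carbon.

B3LYP-D3(BJ)/def2-SVP for energies, geometries and harmonic frequencies alike, an ideal gas at 298.15 K and 1 atm; in this class one molecule passes through the saddle point, and barriers count from the reactant at its lowest located minimum. The path computed for this step runs through the endo saddle point. To the electronic barrier are added the changes in zero-point energy and thermal enthalpy and the entropy term, which is minus the temperature times the change in entropy. This step's barrier: 21.8 kcal/mol in electronic energy, 19.5 kcal/mol in free energy; the correction is -2.3 kcal/mol. By itself the entropy term is -0.7 kcal/mol: on one molecule's way to the saddle point, translation and nearly all rotation stay as they were. Counted over 324 of the class's steps, the correction has a median of -1.9 kcal/mol; the middle four fifths reach from -2.3 kcal/mol to -1.2 kcal/mol; the step told here lies at the lower end of that range. With only the electronic barrier of a further step in hand: take off 1.9 kcal/mol, keep 0.7 kcal/mol as margin; at least four of five counted steps lay inside. Here: 19.9 kcal/mol with the median correction, 19.5 kcal/mol by the calculation: 0.4 kcal/mol apart, inside the margin.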